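`O=[C:5]=[CH:4]Cl.C[CH:9]=[O:7]>>C[C@H:9]1[C@H:4](Cl)[C:5](=O)[O:7]1`

`O=[C:5]=[CH:4]Cl.COC(=O)[CH:9]=[O:7]>>COC(=O)[C@@H:9]1[C@@H:4](Cl)[C:5](=O)[O:7]1`

Taken from left to right as drawn, the one reaction is a [2+2] cycloaddition of a ketene with a carbonyl compound to a beta-lactone and so is the other.

Both the methyl member and the methoxycarbonyl member have the same ketene on the left-hand side: C4 bears a chlorine atom and a hydrogen atom and is joined by a double bond to C5, the central carbon of the ketene. Its partner on that side is an aldehyde in each member, with C9 doubly bonded to O7. The right-hand side of each member is one molecule, a beta-lactone with a four-membered ring. Going round that ring, the atoms are C4, C5, O7 and C9. In both members, C4-C9 and C5-O7 form, two bonds that the left-hand side lacks. C4-C5 drops to a single bond, and C9-O7 drops to a single bond. Each of these two pairs of atoms stays bonded. The changed group is the one on C9: a methyl group in the methyl member, a methoxycarbonyl group in the methoxycarbonyl member. On the left-hand side this group sits on the aldehyde carbon C9, an atom whose bonds change. On the right-hand side it sits on C9 as well, now the ring carbon bonded to O7 and C4.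

One definition serves both members: right-hand side less left-hand side, taken between the separate, relaxed molecules of the two sides; the four numbers rest on the structures optimised in the gas phase; lower means more negative or less positive, and a lower member is named only where the two differ by more than 1.0 kcal/mol; the level B3LYP-D3(BJ)/def2-SVP and electronic energy are common to the four reaction energies. For the reaction energy in the gas phase the calculation returns -37.4 kcal/mol for the methyl member and -39.8 kcal/mol for the methoxycarbonyl member; the two differ by 2.4 kcal/mol, with the methoxycarbonyl member the lower. In a conductor-like polarizable continuum model of acetonitrile, -37.9 kcal/mol is computed as the reaction energy of the methyl member, -39.8 kcal/mol as that of the methoxycarbonyl member; the difference comes to 1.9 kcal/mol, and the lower value belongs to the methoxycarbonyl member. The difference, the methoxycarbonyl member's reaction energy less the methyl member's, is what a formal exchange would cost or give: the methoxycarbonyl member's reaction forwards together with the methyl member's backwards. On going from the gas phase to the conductor-like model of acetonitrile the reaction energy of the methyl member shifts by -0.5 kcal/mol, the one of the methoxycarbonyl member by 0.0 kcal/mol; the difference reads -2.4 kcal/mol in the gas phase and -1.9 kcal/mol in the conductor-like model of acetonitrile and so changes by 0.5 kcal/mol. In this class, where 461 pairs of 357 reactions are counted, a reaction energy shifts by 0.5 kcal/mol in the median, a difference by 0.3 kcal/mol (sizes only); eight in ten differences change by 0.8 kcal/mol at most; 393 pairs can be ranked in the gas phase, and in the conductor-like model of acetonitrile the ranking is unchanged in 383, reversed in none and lost, as too close, in 10; this pair is part of that count. Looking ahead to the next pair of this class, the difference in the conductor-like model of acetonitrile can be put equal to the one in the gas phase, a rule that is off by 0.8 kcal/mol or less eight times out of ten; in 383 of the 393 ranked pairs the lower member stays the same; for a single reaction energy the median shift is 0.5 kcal/mol, above the difference's 0.3 kcal/mol yet under two times that; agreement between the two settings is counted; the accuracy of the continuum model is a separate matter. This pair's own difference changes by 0.5 kcal/mol between the two settings, within the rule's 0.8 kcal/mol; the methoxycarbonyl member stays the lower member, in the gas phase and in the conductor-like model of acetonitrile.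

How often such an estimate holds was counted on some computed cases of the class; for further cases it may hold less often.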